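In the reactants as drawn, `[H]/[N:7]=[CH:8]/[C:4](C)=[CH:2]/C` is a chain of four reacting atoms, N7, C8, C4 and C2, with a double bond at each side of the C4-C8 single bond. N7 bears one hydrogen, C4 bears a methyl group, and C2 bears a methyl group and a hydrogen. The partner `O[CH3:6]` offers C6, which holds a hydroxyl group, and H6, one of the hydrogens on C6. In the product `C[CH:2](/[C:4](C)=[CH:8]\[NH2:7])[CH2:6]O` the bond C2-C6 forms, N7-H6 forms and C6-H6 breaks. N7-C8 drops to a single bond, C2-C4 drops to a single bond, and C4-C8 rises to a double bond. The reacting atoms make a ring of six atoms at the transition state.

The forecaster reasoned that a plain carbon-hydrogen bond at a saturated carbon has to be given up while the same carbon takes on a new carbon-carbon bond, and it expected this to be costly. It thought that the hydroxyl group on C6 and the basic nitrogen would help somewhat, whereas the methyl groups on C2 and C4 should work against the addition. A product side of mildly favourable energy was not expected to bring the barrier down by much. The forecaster pictured H6 beyond the middle between its two partners, so that C6-H6 should be strongly stretched and N7-H6 should stand close to its final length. It argued that the bonding to H6 as a whole would be weakened at the saddle point, so that the loss of C6-H6 should be somewhat further along than the making of N7-H6.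

Bond orders (Wiberg, IAO basis) and IAO charges are ours, at B3LYP-D3(BJ)/def2-SVP on the geometries of the RGD1 data set. The saddle point and the energies are that set's own: electronic energies at B3LYP-D3/TZVP in the gas phase, each side as the set optimised it, each molecule on its own. The set assigned the saddle point to this reaction with a trained classifier, and it reports no path followed from it at a DFT level.

The optimised saddle point has lengths of 2.48 Å for C2-C6 and 1.15 Å for N7-H6 and 1.60 Å for C6-H6 at the transition state. For the new bond to nitrogen, the forecast of 1.20 Å for N7-H6 came out 0.05 Å too long, which counts as a hit. The forecast of 1.50 Å for C6-H6 came out 0.10 Å too short, which counts as a hit. How far has each bond come in bond order? Around the hydrogen, C6-H6 stands at 71% of its change in bond order, and N7-H6 stands at 68% of its change in bond order. On these two bonds set against each other, the blind forecast that C6-H6 would be further along than N7-H6 at the transition state stays open: the calculation does not settle it. The carbon-carbon bond is a separate matter: C2-C6 stands at 32% of its change in bond order at the transition state, and N7-H6 is further along than C2-C6 at the transition state. Over the three bonds, on average the three forming and breaking bonds stand at 57% of their change in bond order at the transition state, and this is a central transition state.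

How high is the barrier? The calculation finds a barrier above the separate reactants that comes to 45.2 kcal/mol. Regarding that height, the blind forecast of 70.0 kcal/mol for the barrier came out 24.8 kcal/mol too high. The two sides compare through a reaction energy that comes to -18.4 kcal/mol. The way back faces a 63.7 kcal/mol reverse barrier above the product.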